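In `CCC(=O)[C:1]#[N+:3][S-:7].COC(=O)[C:2]#[C:8]C(F)(F)F>>CCC(=O)[c:1]1[n:3][s:7][c:8](C(F)(F)F)[c:2]1C(=O)OC` the bonds to be made are C1-C2 and S7-C8, the bonds drawn triple on the left and as ring bonds on the right are C1-N3 and C2-C8, and the drawing marks no bond as broken. As drawn, from left to right, this step is a 1,3-dipolar cycloaddition of a nitrile sulfide to an alkyne.

The nitrile sulfide `CCC(=O)[C:1]#[N+:3][S-:7]` contains the chain C1, N3, S7, with a triple bond between C1 and N3, a formal positive charge on N3 and a formal negative charge on S7. S7 is the terminal atom of that chain: it is bonded to N3 alone and bears no substituent. N3 has only its two chain neighbours, C1 and S7. C1, at the other end, bears a propanoyl group, joined through the carbonyl carbon of that ethyl ketone.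

The alkyne `COC(=O)[C:2]#[C:8]C(F)(F)F` is internal and carries a different group at each end. C2 bears a methyl ester group, joined through its carbonyl carbon, and C8 bears a trifluoromethyl group; neither alkyne carbon carries hydrogen. The pairing as drawn joins the carbon end of the chain to the ester-bearing alkyne carbon and the sulfur end to the carbon with the trifluoromethyl group. The two ends of one chain attach to the two atoms of one alkyne unit, so a ring closes.

The product `CCC(=O)[c:1]1[n:3][s:7][c:8](C(F)(F)F)[c:2]1C(=O)OC` has a new five-membered ring of C1, N3, S7, C8 and C2, and it carries no formal charges. In that ring C1 bears the propanoyl group, C2 the ester group and C8 the trifluoromethyl group.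

Geometries from B3LYP-D3(BJ)/def2-SVP; on them electronic energies in the gas phase, barriers from the complex of the two partners. A complex of the two molecules lies 10.8 kcal/mol below them at B3LYP-D3(BJ)/def2-SVP, and the saddle point 1.1 kcal/mol below them: counted from the separated molecules the barrier would be negative, so the barriers here count from the complex. One caution: in a basis of this size each partner borrows the other's basis functions once the two are close, which lowers the complex and the transition state by a few kcal/mol against the separated molecules (basis-set superposition). +0.5 kcal/mol: by so much this step's barrier moves from B3LYP-D3(BJ)/def2-SVP, 9.7 kcal/mol, to ωB97M-V/def2-TZVP, 10.2 kcal/mol. In its class, 363 steps computed alike, the same change comes to +2.1 kcal/mol in the median and to between +0.8 kcal/mol and +3.1 kcal/mol in eight of ten: this step lies under the lower end of that span. Add the class's median to a barrier at B3LYP-D3(BJ)/def2-SVP: in eight of ten or more of these steps the sum lay within 1.3 kcal/mol of the barrier at ωB97M-V/def2-TZVP; on a next step of the class allow for as much. On this step itself 9.7 kcal/mol with the median added gives 11.8 kcal/mol, 1.6 kcal/mol from the 10.2 kcal/mol at ωB97M-V/def2-TZVP: outside that allowance; without the median added the miss is 0.5 kcal/mol; this step is itself among the 363 steps counted.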